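Student: How high is the barrier for closing this amino hydroxy acid to a cyclobutanone with loss of water, and what does the saddle point look like?

Let me begin with what a forecaster had in hand before any number existed. It saw the drawn reactant `CCCC(N)(O)C(=O)O`, the products `CC1CC(N)(O)C1=O` and `O`, the list of bonds that change, and the method to be used. It saw no energy, no distance and no optimised geometry. With labels the step reads `C[CH2:3]CC(N)(O)[C:8](=O)[OH:2]>>C[CH:3]1CC(N)(O)[C:8]1=O.[OH2:2]`. C3 is a carbon of the alkyl chain that carries a methyl group on one side and a methylene group on the other. C8 is the carbon of the acid group, and O2 is its hydroxyl oxygen. C3-C8 forms and O2-H3 forms. C3-H3 breaks and C8-O2 breaks. The product ring as drawn has four members, and the water leaves as a separate molecule.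

From these structures the forecaster reasoned that all four changes would have to pass through one small cyclic arrangement. It expected poor overlap for the hydrogen transfer in such an arrangement. The forecaster judged that the neighbours of C3 would do nothing to steady a carbon that gives up its hydrogen, and it thought that C8 would be only a middling partner for the attack. The forecaster assumed that the carbon bearing the amino and hydroxyl groups would stay a spectator. On that reasoning a very high barrier was expected. The forecaster also thought the products would lie above the reactant, and it inferred that the transition state should therefore be late. It expected C3 and C8 to stand closer than forming carbon-carbon bonds commonly do. The hydrogen was pictured between C3 and O2 with the stronger tie to oxygen, so the O2-H3 distance should be somewhat beyond that of a normal hydroxyl bond.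

Now to the computed geometry, where the reacting atoms make a ring of four. The new carbon-carbon contact appears in the optimised saddle point as a C3-C8 distance of 2.09 Å at the transition state. The forecast of 2.05 Å for C3-C8 came out 0.04 Å too short, which counts as a hit. The hydrogen in flight shows an O2-H3 distance of 1.16 Å, and at the other end of its journey stands a C3-H3 distance of 1.53 Å. On the distance to oxygen, the forecast of 1.25 Å for O2-H3 came out 0.09 Å too long, which counts as a hit. The leaving oxygen is found with a C8-O2 distance of 1.75 Å.

Lengths alone do not say how much of each bond is there. A word on terms: by bond order is meant the Wiberg bond order in the IAO basis, by charge the IAO charge, at B3LYP-D3(BJ)/def2-SVP. On that measure C3-C8 has covered 38% of the way to its product bond order at the transition state, while C3-H3 has covered 70% of the way to its product bond order. For the two bonds at oxygen, O2-H3 has covered 54% of the way to its product bond order and C8-O2 has covered 56% of the way to its product bond order. Over the whole set, the four forming and breaking bonds have made 54% of their change in bond order on average. As to where the saddle point lies along the path, the blind forecast that the transition state would be late does not hold: this is a central transition state.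

That leaves your question about the height. The convention comes before the value: what follows is electronic energy at ωB97M-V/def2-TZVP on geometries from B3LYP-D3(BJ)/def2-SVP in the gas phase wherever nothing else is named, with each barrier counted from the minimum at the reactant end of the path. The climb from the open-chain acid to the four-atom ring comes out as a barrier of 90.7 kcal/mol in electronic energy above the minimum at the reactant end of the path at ωB97M-V/def2-TZVP//B3LYP-D3(BJ)/def2-SVP in the gas phase. The blind forecast of 80.0 kcal/mol for the barrier in electronic energy above the minimum at the reactant end of the path at ωB97M-V/def2-TZVP//B3LYP-D3(BJ)/def2-SVP in the gas phase came out 10.7 kcal/mol too low.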